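Let's put the step on the board: `O=[N+]([O-])/[CH:6]=[CH:9]/[CH:4]=[CH2:2].c1cncc(C[CH:5]=[O:1])c1>>O=[N+]([O-])[C@H:6]1[CH:9]=[CH:4][CH2:2][C@H:5](Cc2cccnc2)[O:1]1`. The nitro group sits on C6, at one end of the four-carbon chain, and C9 stands next to it. The other end of that chain is C2, a methylene end with no substituent, and C4 is its neighbour. In the second molecule, C5 is the aldehyde carbon: it carries O1 and a methylene group that leads to a pyridine ring. Two bonds must form, C2-C5 and C6-O1. C5-O1 drops to a single bond, as do C2-C4 and C9-C6, while C4-C9 rises to a double bond. The product has a ring of six atoms, with O1 between C5 and C6. As drawn, from left to right, this step is a hetero-Diels-Alder reaction of a diene with a heterodienophile.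

How high is the climb to the saddle point, and where do we start counting it? What becomes of that number when we keep the structures and change the method, and what happens when a medium surrounds them?

We need a convention for the energies: the level is ωB97M-V/def2-TZVP//B3LYP-D3(BJ)/def2-SVP in the gas phase, the energies are given in electronic energy and a barrier is counted from the separated molecules, unless something else is named. On that footing, the calculation gives a barrier of 28.9 kcal/mol above the separated molecules, in electronic energy at ωB97M-V/def2-TZVP//B3LYP-D3(BJ)/def2-SVP in the gas phase. The two partners also form a complex at the reactant end of the path, and that minimum is a starting point of its own. Measured from the complex, the saddle point has a barrier of 33.0 kcal/mol above the complex of the two partners, in electronic energy at ωB97M-V/def2-TZVP//B3LYP-D3(BJ)/def2-SVP in the gas phase.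

How far apart do the two zeros lie at the level of the geometries? Counted from the complex of the two partners the barrier in electronic energy at B3LYP-D3(BJ)/def2-SVP in the gas phase is 7.5 kcal/mol higher than counted from the separated molecules. One caution: in a basis of this size each partner borrows the other's basis functions once the two are close, which lowers the complex and the transition state by a few kcal/mol against the separated molecules (basis-set superposition).

Now we hold the structures still and change only the method. Level after level on the same structures (the saddle point and the minima on both sides, from B3LYP-D3(BJ)/def2-SVP), the barrier in electronic energy above the separated molecules in the gas phase reads 22.9 kcal/mol at B3LYP-D3(BJ)/def2-SVP, 22.8 kcal/mol at B3LYP-D3(BJ)/6-31G(d), 20.8 kcal/mol at PBE0-D3(BJ)/def2-SVP, 30.8 kcal/mol at ωB97X-D/def2-TZVP and 28.9 kcal/mol at ωB97M-V/def2-TZVP. We can take these one at a time. We begin with a change of basis set: with B3LYP-D3(BJ)/def2-SVP as the reference, B3LYP-D3(BJ)/6-31G(d)//B3LYP-D3(BJ)/def2-SVP moves the barrier, counted from the separated molecules, by no more than 0.1 kcal/mol, in electronic energy in the gas phase: the two values count as about the same. Next we change the functional: with B3LYP-D3(BJ)/def2-SVP as the reference, PBE0-D3(BJ)/def2-SVP//B3LYP-D3(BJ)/def2-SVP gives a barrier, counted from the separated molecules, that is 2.1 kcal/mol lower, in electronic energy in the gas phase. The third comparison changes functional and basis set: with B3LYP-D3(BJ)/def2-SVP as the reference, ωB97X-D/def2-TZVP//B3LYP-D3(BJ)/def2-SVP gives a barrier, counted from the separated molecules, that is 7.9 kcal/mol higher, in electronic energy in the gas phase.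

Last comes the medium, with two continuum treatments for each of two solvents. The barrier, counted from the separated molecules, rises by 1.8 kcal/mol on the way from the gas phase into a conductor-like polarizable continuum model of acetonitrile, at B3LYP-D3(BJ)/def2-SVP, in electronic energy. Beside that entry, the barrier, counted from the separated molecules, rises by 1.3 kcal/mol on the way from the gas phase into the SMD (solvation model based on density) continuum model of acetonitrile, at B3LYP-D3(BJ)/def2-SVP, in electronic energy. For the other solvent, the barrier, counted from the separated molecules, rises by 1.1 kcal/mol on the way from the gas phase into a conductor-like polarizable continuum model of toluene, at B3LYP-D3(BJ)/def2-SVP, in electronic energy. With its second model, the barrier, counted from the separated molecules, rises by 1.4 kcal/mol on the way from the gas phase into the SMD (solvation model based on density) continuum model of toluene, at B3LYP-D3(BJ)/def2-SVP, in electronic energy.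

Where does the step lead? The path has a -28.2 kcal/mol reaction energy between the minima at the two ends of the path, in electronic energy at ωB97M-V/def2-TZVP//B3LYP-D3(BJ)/def2-SVP in the gas phase. It also shows a -24.4 kcal/mol reaction energy between the minima at the two ends of the path, in electronic energy at B3LYP-D3(BJ)/def2-SVP in the gas phase. The path computed for this step runs through the exo saddle point.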